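Look at the two rings side by side and you find one change: the chloro member `O=[C:8]1[CH2:1][C:9](Cl)=[CH:5][C@H:2](c2ccccc2)[O:6]1` carries a chlorine on C9, and the trifluoromethyl member `O=[C:8]1[CH2:1][C:9](C(F)(F)F)=[CH:5][C@@H:2](c2ccccc2)[O:6]1` carries a trifluoromethyl group on that same atom. Everything else you can draw is shared: the ring ester, the phenyl group on C2 and the double bond C9-C5.

What happens to these rings? Each one gives up carbon dioxide, `O=[C:8]=[O:6]`, and opens to a diene, `[CH2:1]=[C:9](Cl)/[CH:5]=[CH:2]/c1ccccc1` from the chloro member and `[CH2:1]=[C:9](/[CH:5]=[CH:2]/c1ccccc1)C(F)(F)F` from the trifluoromethyl member. C1-C8 breaks and C2-O6 breaks. C1-C9 rises to a double bond, C5-C2 rises to a double bond, and C9-C5 drops to a single bond. O6-C8 gains double-bond character as the carbon dioxide takes shape.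

So where does the varied group stand relative to all this? C9 neither forms nor breaks a bond, and it is joined directly to C1, one end of the breaking C1-C8 bond. C5 stands between C9 and C2, an end of the other breaking bond. That leaves you with some open questions. What does the swap do to the barrier? Does the bond beside the group answer to it? Does the bond across the ring? And where does the step end?

Take the barrier now. Barriers are counted from the reactant at its lowest located minimum; unless something else is named they are given in electronic energy, in the gas phase, at ωB97M-V/def2-TZVP//B3LYP-D3(BJ)/def2-SVP. For this pair of rings, going from the chloro member to the trifluoromethyl member raises the barrier in electronic energy above the reactant at its lowest located minimum at ωB97M-V/def2-TZVP//B3LYP-D3(BJ)/def2-SVP in the gas phase by 4.2 kcal/mol, from 37.0 kcal/mol to 41.2 kcal/mol.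

Now go to the two transition states, and judge them for yourself. The bond orders are of Wiberg's kind, in the IAO basis, at B3LYP-D3(BJ)/def2-SVP. Begin with C1-C8, the bond beside the group, then take C2-O6. How long is each, and how far have they come? The two members are about the same in the C1-C8 distance, the C2-O6 distance and the mean share of their change in bond order that the two breaking bonds have made, all at the transition state.

Which breaking bond has moved further within each member? At the transition state of the chloro member, C1-C8 is less advanced than C2-O6, and at the transition state of the trifluoromethyl member, C1-C8 is less advanced than C2-O6.

How evenly do the bonds change? The synchronicity at the transition state of the chloro member, 0.55, is smaller than that at the transition state of the trifluoromethyl member, 0.61. And where along the path does the saddle point stand? The transition state is central in both members.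

Where does the step end, with carbon dioxide and the diene apart from each other? The reaction energy in electronic energy between the separate, relaxed molecules of the two sides at ωB97M-V/def2-TZVP//B3LYP-D3(BJ)/def2-SVP in the gas phase for the chloro member, -1.4 kcal/mol, is lower than that for the trifluoromethyl member, 0.1 kcal/mol.

One more pair of barriers, for you to set beside the first: the barrier in electronic energy above the reactant at its lowest located minimum at B3LYP-D3(BJ)/def2-SVP in the gas phase for the trifluoromethyl member, 33.2 kcal/mol, is higher than that for the chloro member, 29.7 kcal/mol.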